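Student: How high is the barrier when these two molecules react, and how much does that number depend on the level of theory?

Tutor: Start with what sits on the reacting atoms. In `Fc1ccccc1[C:3]#[N+:1][S-:8]`, C3 carries a benzene ring with a fluorine on the ring carbon next to the point of attachment. C3 is triply bonded to N1, which has the positive formal charge, and S8 on N1 has the negative one. In `CS[C:5]#[CH:9]`, C5 bears a sulfur with a methyl group on it, and C9, at the other end of the triple bond, bears a hydrogen. With both sides written out, the reaction is `Fc1ccccc1[C:3]#[N+:1][S-:8].CS[C:5]#[CH:9]>>CS[c:5]1[c:3](-c2ccccc2F)[n:1][s:8][cH:9]1`. C3-C5 and S8-C9 are the two new bonds, and C5, C3, N1, S8 and C9 make up a five-membered ring in the product.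

The step drawn here, read from left to right, is a 1,3-dipolar cycloaddition of a nitrile sulfide to an alkyne.

The saddle point and the minima on both sides were optimised at B3LYP-D3(BJ)/def2-SVP, and each other level here is a single point on those geometries. Two questions stay open. How high is the barrier at each level, and what reaction energy comes with it? How far does each level stand from the level of the geometries?

Unless something else is named, an energy here is an electronic energy at B3LYP-D3(BJ)/def2-SVP in the gas phase, and a barrier is counted from the separated molecules. On those structures the calculation gives a barrier of 5.6 kcal/mol in electronic energy above the separated molecules at B3LYP-D3(BJ)/def2-SVP in the gas phase. Beside it stands a -78.5 kcal/mol reaction energy in electronic energy between the separate, relaxed molecules of the two sides at B3LYP-D3(BJ)/def2-SVP in the gas phase.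

Now keep the geometries and change the method. On those geometries the first single point comes to a barrier of 10.1 kcal/mol in electronic energy above the separated molecules at M06-2X/6-31G(d)//B3LYP-D3(BJ)/def2-SVP in the gas phase. Next comes a -82.4 kcal/mol reaction energy in electronic energy between the separate, relaxed molecules of the two sides at M06-2X/6-31G(d)//B3LYP-D3(BJ)/def2-SVP in the gas phase. Set against B3LYP-D3(BJ)/def2-SVP, M06-2X/6-31G(d)//B3LYP-D3(BJ)/def2-SVP raises the barrier, counted from the separated molecules, by 4.4 kcal/mol, both in electronic energy in the gas phase.

The next level keeps that functional and takes another basis set. On the same geometries we now have a barrier of 11.2 kcal/mol in electronic energy above the separated molecules at M06-2X/def2-TZVP//B3LYP-D3(BJ)/def2-SVP in the gas phase. With it goes a -78.2 kcal/mol reaction energy in electronic energy between the separate, relaxed molecules of the two sides at M06-2X/def2-TZVP//B3LYP-D3(BJ)/def2-SVP in the gas phase. Set against B3LYP-D3(BJ)/def2-SVP, M06-2X/def2-TZVP//B3LYP-D3(BJ)/def2-SVP raises the barrier, counted from the separated molecules, by 5.5 kcal/mol, both in electronic energy in the gas phase.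

Then comes another functional with three basis sets. The first of them, on the same geometries, yields a barrier of 9.5 kcal/mol in electronic energy above the separated molecules at ωB97X-D/def2-SVP//B3LYP-D3(BJ)/def2-SVP in the gas phase. The two sides of the step differ by a -84.8 kcal/mol reaction energy in electronic energy between the separate, relaxed molecules of the two sides at ωB97X-D/def2-SVP//B3LYP-D3(BJ)/def2-SVP in the gas phase. Set against B3LYP-D3(BJ)/def2-SVP, ωB97X-D/def2-SVP//B3LYP-D3(BJ)/def2-SVP raises the barrier, counted from the separated molecules, by 3.9 kcal/mol, both in electronic energy in the gas phase.

The second basis set, on the same geometries, yields a barrier of 11.4 kcal/mol in electronic energy above the separated molecules at ωB97X-D/6-311+G(d,p)//B3LYP-D3(BJ)/def2-SVP in the gas phase. Next comes a -81.4 kcal/mol reaction energy in electronic energy between the separate, relaxed molecules of the two sides at ωB97X-D/6-311+G(d,p)//B3LYP-D3(BJ)/def2-SVP in the gas phase. Set against B3LYP-D3(BJ)/def2-SVP, ωB97X-D/6-311+G(d,p)//B3LYP-D3(BJ)/def2-SVP raises the barrier, counted from the separated molecules, by 5.7 kcal/mol, both in electronic energy in the gas phase.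

The third basis set, on those geometries, brings a barrier of 12.2 kcal/mol in electronic energy above the separated molecules at ωB97X-D/def2-TZVP//B3LYP-D3(BJ)/def2-SVP in the gas phase. With it goes a -81.9 kcal/mol reaction energy in electronic energy between the separate, relaxed molecules of the two sides at ωB97X-D/def2-TZVP//B3LYP-D3(BJ)/def2-SVP in the gas phase. Set against B3LYP-D3(BJ)/def2-SVP, ωB97X-D/def2-TZVP//B3LYP-D3(BJ)/def2-SVP raises the barrier, counted from the separated molecules, by 6.5 kcal/mol, both in electronic energy in the gas phase.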